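`[OH+]=C(/[CH:9]=[CH:2]/F)/[CH:7]=[CH:4]/c1ccccc1`

The bonds at stake, C2-C4, C2-C9 and C7-C4, are read off the labelled reaction `[OH+]=C(/[CH:9]=[CH:2]/F)/[CH:7]=[CH:4]/c1ccccc1>>OC1=[CH:7][C@H:4](c2ccccc2)[C@@H:2](F)[CH+:9]1`. As drawn, from left to right, this step is a Nazarov cyclisation.

The reactant is a cation, a ketone protonated at oxygen. The formal positive charge stands on that oxygen, which carries one hydrogen and is doubly bonded to an unlabelled central carbon. This central carbon carries two alkenyl arms. One arm runs from the central carbon through C9 to C2, joined by the C2-C9 double bond; C9 bears one hydrogen, and C2 bears one hydrogen and a fluorine atom. The other arm runs from the central carbon through C7 to C4, joined by the C7-C4 double bond; C7 bears one hydrogen, and C4 bears one hydrogen and a phenyl ring. The end atoms of the two arms, C2 and C4, share no bond in the reactant. Between them the step has to make one new bond: C2-C4 forms. C2-C9 drops to a single bond, and C7-C4 drops to a single bond. The bonds to the fluorine atom and the phenyl ring stay as drawn.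

The product holds a new five-membered carbon ring, made up of the central carbon, C7, C4, C2 and C9. The central carbon now bears a hydroxyl group through a single bond and has its double bond to C7. C4 and C2 are ring carbons with four single bonds each, both drawn with a defined configuration. The formal positive charge now stands on C9.

Both barriers are electronic energies in the gas phase, counted from the reactant at its lowest located minimum, on geometries from B3LYP-D3(BJ)/def2-SVP. 30.1 kcal/mol at B3LYP-D3(BJ)/def2-SVP, 30.0 kcal/mol at B3LYP-D3(BJ)/def2-TZVP: this step's barrier moves by -0.1 kcal/mol between the two. Eight of ten of the 133 steps of its class computed alike show a move between -1.4 kcal/mol and +0.2 kcal/mol, with a median of -0.4 kcal/mol: this step lies inside that span. The class's median move, -0.4 kcal/mol, is small: what counts on a next step of this class computed alike is the allowance: the barrier at B3LYP-D3(BJ)/def2-SVP with the median added came within 1.0 kcal/mol of the barrier at B3LYP-D3(BJ)/def2-TZVP in eight of ten or more of these steps. This step's own sum, 29.7 kcal/mol, misses its barrier at B3LYP-D3(BJ)/def2-TZVP by 0.3 kcal/mol: within the allowance; with nothing added the two barriers lie 0.1 kcal/mol apart; this step is itself among the 133 steps counted.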